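What barrier and what reaction energy does each level of theory give for the step below, on the structures optimised at B3LYP-D3(BJ)/def2-SVP?

The alcohol `C[CH2:7][OH:8]` has C7 bonded to a methyl group, to two hydrogens, one of them H7, and to the hydroxyl oxygen O8, which carries H8. The aldehyde `COC(=O)C[C@H](C)[CH:6]=[O:4]` has C6 as its carbonyl carbon, double bonded to O4 and bearing one hydrogen. Next to C6 stands a stereocentre with a methyl group and a methylene group, and that methylene group leads on to the methyl ester. The step as drawn is `C[CH2:7][OH:8].COC(=O)C[C@H](C)[CH:6]=[O:4]>>C[CH:7]=[O:8].COC(=O)C[C@H](C)[CH2:6][OH:4]`. Two bonds form, H7-C6 and H8-O4, and two break, H7-C7 and O8-H8. C7-O8 rises to a double bond and C6-O4 drops to a single bond. No bond of the ester group changes as drawn. The step drawn here, read from left to right, is an uncatalysed transfer of two hydrogens from an alcohol to a carbonyl group.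

The saddle point and the minima on both sides were optimised at B3LYP-D3(BJ)/def2-SVP in gas phase, and each further level is a single point on those structures. Two things are open. How high is the barrier at each level, and how far does each figure lie from the one at the level of the optimisation? What reaction energy goes with each barrier?

As a convention for the energies, what follows is electronic energy at B3LYP-D3(BJ)/def2-SVP in the gas phase, with each barrier counted from the separated molecules, wherever nothing else is named. The step faces a barrier that comes to 19.9 kcal/mol above the separated molecules, in electronic energy at B3LYP-D3(BJ)/def2-SVP in the gas phase. Between its two sides the calculation finds a -3.4 kcal/mol reaction energy between the separate, relaxed molecules of the two sides, in electronic energy at B3LYP-D3(BJ)/def2-SVP in the gas phase.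

The next level is B3LYP/def2-SVP. The step then shows a barrier that comes to 25.6 kcal/mol above the separated molecules, in electronic energy at B3LYP/def2-SVP//B3LYP-D3(BJ)/def2-SVP in the gas phase. Its companion is a -2.2 kcal/mol reaction energy between the separate, relaxed molecules of the two sides, in electronic energy at B3LYP/def2-SVP//B3LYP-D3(BJ)/def2-SVP in the gas phase. At B3LYP-D3(BJ)/def2-SVP, in electronic energy, the D3(BJ) dispersion term lowers the barrier, counted from the separated molecules, by 5.7 kcal/mol.

The level B3LYP-D3(BJ)/def2-TZVP is the next to look at. This gives a barrier that comes to 25.0 kcal/mol above the separated molecules, in electronic energy at B3LYP-D3(BJ)/def2-TZVP//B3LYP-D3(BJ)/def2-SVP in the gas phase. Beside it stands a -1.8 kcal/mol reaction energy between the separate, relaxed molecules of the two sides, in electronic energy at B3LYP-D3(BJ)/def2-TZVP//B3LYP-D3(BJ)/def2-SVP in the gas phase. Set against B3LYP-D3(BJ)/def2-SVP, B3LYP-D3(BJ)/def2-TZVP//B3LYP-D3(BJ)/def2-SVP raises the barrier, counted from the separated molecules, by 5.1 kcal/mol; both barriers are in electronic energy in the gas phase.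

What do the two remaining levels give, which share another functional and differ in basis set? The level M06-2X/6-31G(d) comes up next. Here the step has a barrier that comes to 26.5 kcal/mol above the separated molecules, in electronic energy at M06-2X/6-31G(d)//B3LYP-D3(BJ)/def2-SVP in the gas phase. With it goes a -3.1 kcal/mol reaction energy between the separate, relaxed molecules of the two sides, in electronic energy at M06-2X/6-31G(d)//B3LYP-D3(BJ)/def2-SVP in the gas phase. Set against B3LYP-D3(BJ)/def2-SVP, M06-2X/6-31G(d)//B3LYP-D3(BJ)/def2-SVP raises the barrier, counted from the separated molecules, by 6.6 kcal/mol; both barriers are in electronic energy in the gas phase.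

The remaining level is M06-2X/6-311+G(d,p). The step there has a barrier that comes to 28.0 kcal/mol above the separated molecules, in electronic energy at M06-2X/6-311+G(d,p)//B3LYP-D3(BJ)/def2-SVP in the gas phase. With it goes a -2.1 kcal/mol reaction energy between the separate, relaxed molecules of the two sides, in electronic energy at M06-2X/6-311+G(d,p)//B3LYP-D3(BJ)/def2-SVP in the gas phase. Set against B3LYP-D3(BJ)/def2-SVP, M06-2X/6-311+G(d,p)//B3LYP-D3(BJ)/def2-SVP raises the barrier, counted from the separated molecules, by 8.1 kcal/mol; both barriers are in electronic energy in the gas phase.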